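Notes to self on this step, `[H]/N=[C:1](/N)[CH:3](C)[N:7]=[O:2]>>[H]/N=[C:1](N)\[N+:7]([O-:2])=[CH:3]\C`. Start with what sits where in the reactant `[H]/N=[C:1](/N)[CH:3](C)[N:7]=[O:2]`. C3 is the crowded centre of the drawing: it carries a methyl group, one hydrogen, the nitroso nitrogen N7 and the amidine carbon C1. C1 in turn holds an imine nitrogen with its hydrogen and an amino group. O2 is attached to N7 alone.

In the product `[H]/N=[C:1](N)\[N+:7]([O-:2])=[CH:3]\C` the amidine carbon has moved over. C1-N7 forms and C3-C1 breaks, so the whole amidine group shifts from carbon to the neighbouring nitrogen. As drawn, N7-O2 drops to a single bond, with a formal plus on N7 and a formal minus on O2, and C3-N7 rises to a double bond. The methyl group and the hydrogen stay on C3 throughout.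

At the saddle point the reacting atoms form a ring of three atoms: C1, C3 and N7. The saddle point and the minima on both sides were optimised at B3LYP-D3(BJ)/def2-SVP; the other levels are single points on those structures.

Open questions for later reading. How high is the barrier at the geometry's own level? What do the other two levels give for it? How does the reaction energy come out at each? By how much does each level move the barrier?

Convention before any energy: what follows is electronic energy at B3LYP-D3(BJ)/def2-SVP in the gas phase wherever nothing else is named, with each barrier counted from the minimum at the reactant end of the path.

On the barriers, the barrier in electronic energy above the minimum at the reactant end of the path in the gas phase, always with the saddle point and the minima on both sides as optimised at B3LYP-D3(BJ)/def2-SVP, comes to 40.1 kcal/mol at B3LYP-D3(BJ)/def2-SVP, 39.9 kcal/mol at B3LYP/def2-SVP and 42.0 kcal/mol at M06-2X/def2-TZVP.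

Next the reaction energies. The geometry's own level gives a reaction energy in electronic energy between the minima at the two ends of the path at B3LYP-D3(BJ)/def2-SVP in the gas phase that comes to -7.9 kcal/mol. Leaving the dispersion term out, I get a reaction energy in electronic energy between the minima at the two ends of the path at B3LYP/def2-SVP//B3LYP-D3(BJ)/def2-SVP in the gas phase that comes to -8.6 kcal/mol. The third level yields a reaction energy in electronic energy between the minima at the two ends of the path at M06-2X/def2-TZVP//B3LYP-D3(BJ)/def2-SVP in the gas phase that comes to -5.1 kcal/mol.

Now the shifts, same order of levels. Set against B3LYP-D3(BJ)/def2-SVP, B3LYP/def2-SVP//B3LYP-D3(BJ)/def2-SVP moves the barrier, counted from the minimum at the reactant end of the path, by 0.2 kcal/mol, which counts as about the same, both in electronic energy in the gas phase. Set against B3LYP-D3(BJ)/def2-SVP, M06-2X/def2-TZVP//B3LYP-D3(BJ)/def2-SVP raises the barrier, counted from the minimum at the reactant end of the path, by 1.9 kcal/mol, both in electronic energy in the gas phase.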